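The forecaster saw the structures on both sides of the step and the bonds that change, and it saw no number from the calculation. The step as drawn is `Cc1c(Oc2ccnc(n2)N[c:8]2ccc(C#N)[cH:4][cH:9]2)c(C)cc(c1)C#CCCO.[CH3:7]>>[CH3:7][C@@H:9]1[CH:4]C(=CC=[C:8]1Nc1nc(Oc2c(C)cc(cc2C)C#CCCO)ccn1)C#N`. As drawn, the step is an attack of a small carbon radical at a carbon of a six-membered aromatic ring. One bond forms, C9-C7, between the methyl carbon and the ring carbon C9. C9 is bonded to C8, which carries the bridging nitrogen, and to C4. In the ring, C9-C4 and C8-C9 each drop to a single bond.

The forecaster reasoned that no bond breaks in the step. It argued that the new carbon-carbon bond should more than repay the stabilisation lost by the ring. It concluded that the step should release energy clearly and that the transition state should be early. The forecaster pictured the unpaired electron of the adduct spreading over C4, C8 and the carbon para to C9. The nitrogen lone pair on C8 should stabilise the developing radical directly, and the pyrimidine on that nitrogen should moderate this donation only somewhat. The cyano group was thought to offer little direct delocalisation. Its electron withdrawal should still make the ring a little more receptive to the mildly nucleophilic methyl radical. The forecaster judged that both effects would lower the barrier slightly relative to plain benzene. It assumed a long-range dispersion attraction between the radical and the large substrate as well. The forecaster inferred a barrier beneath that of methyl addition to an unactivated benzene ring. It reasoned that an early transition state should leave the forming bond long.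

The zero is the separated molecules, in gas-phase electronic energy. Both energies and geometries were obtained with OrbMol v2, a neural network potential. Between its two sides this step has a reaction energy that comes to -19.1 kcal/mol between the separate, relaxed molecules of the two sides. The climb to the transition state comes out as a barrier of 5.5 kcal/mol. The blind forecast of 7.5 kcal/mol for the barrier lies 2.0 kcal/mol over the calculated value. The path began from one starting conformer.

The geometries come next, beginning with the ring. The optimised structures have C9-C4 of length 1.38 Å at the reactant end of the path, C9-C4 at 1.41 Å in the transition state and C9-C4 at 1.49 Å at the end of the path. On the other side of the reacting carbon, the same three structures have C8-C9 measuring 1.40 Å at the start of the path, C8-C9 at 1.42 Å in the transition structure and C8-C9 at 1.51 Å at the path's product end. The new bond appears as C9-C7 at 1.54 Å at the end of the path and C9-C7 at 2.18 Å at the saddle point. The forecast of 2.28 Å for C9-C7 is 0.10 Å longer than the calculated value. The potential imitates ωB97M-V in def2-TZVPD. A correction fitted to DFT on like steps raised the energy of the separated reactants by four tenths of a kcal/mol.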